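Bonds to track in `COC(=O)[C@H]1[C@@H](S(C)(=O)=O)[C@H:9]2[CH:5]=[N:4][C@:3]1(C)[N:8]=[N:7]2>>COC(=O)[C@H]1[C@@H](S(C)(=O)=O)[CH:9]=[CH:5][N:4]=[C:3]1C.[N:7]#[N:8]`: C3-N8 and N7-C9 are the two that break, and no pair of atoms that stands apart in the reactant ends up bonded.

The step drawn here, read from left to right, is a retro-Diels-Alder loss of dinitrogen from the bicyclic adduct of an azine and an alkene.

Left side. The reactant is a single cage with two bridgehead carbons, C3 and C9, linked by three bridges of two atoms each. One bridge is the nitrogen pair, with N8 on C3, N7 on C9, and a double bond between N8 and N7. The second bridge has N4 on C3 and C5 on C9, with a double bond between N4 and C5, and C5 carries one hydrogen. The third bridge is two unlabelled carbons, each with one hydrogen: the one on C3 bears the methyl ester group, and the one on C9 bears the methylsulfonyl group. C3 has a methyl group as its fourth substituent, and C9 has a hydrogen.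

Right side. There are two molecules here. One is dinitrogen, made of N7 and N8. The other is a single ring. That ring has six atoms, five carbons and one nitrogen.

Bond by bond: N8-N7 rises to a triple bond. In the ring, C3-N4 rises to a double bond, C5-N4 drops to a single bond, and C9-C5 rises to a double bond. C3 ends up with the methyl group, N4 and the ester-bearing carbon as its partners. C9 ends up with its hydrogen, C5 and the sulfonyl-bearing carbon. N4 ends up with C3 and C5, and carries no hydrogen.

Both levels are run on one set of geometries, from B3LYP-D3(BJ)/def2-SVP; reaction energies are differences between the separate, relaxed molecules of the two sides; the energies are electronic, in the gas phase.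

This step's reaction energy reads -37.4 kcal/mol at B3LYP-D3(BJ)/def2-SVP and -39.2 kcal/mol at ωB97M-V/def2-TZVP: the reaction energy shifts by -1.8 kcal/mol.

Among the 538 steps counted for this class, the shift has a median of -3.1 kcal/mol, eight of ten from -3.6 kcal/mol to -2.4 kcal/mol; this step, one of those counted, lies over that span.

For a further step in this class, take 3.1 kcal/mol off its reaction energy at B3LYP-D3(BJ)/def2-SVP to estimate the one at ωB97M-V/def2-TZVP, with a margin of 0.7 kcal/mol (how far that span reaches from its median); the margin tells how well the one level can stand in for the other in this class, not how accurate either is.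

On this step: -37.4 kcal/mol less 3.1 kcal/mol gives -40.5 kcal/mol, where ωB97M-V/def2-TZVP gives -39.2 kcal/mol; the two values lie 1.3 kcal/mol apart, outside the margin.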